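Look at this reaction with me: `FC(F)(F)[C:3]#[N+:5][O-:6].O=C1CCC[CH:7]=[C:1]1F>>O=C1CCC[C@H:7]2[O:6][N:5]=[C:3](C(F)(F)F)[C@@:1]12F`.

Which bonds have to be made, and which have to give way? Two bonds form, C3-C1 and O6-C7. Nothing in the drawn structures breaks outright: C3-N5 is a triple bond on the left and drops to a double bond, and C1-C7 drops to a single bond.

Now take the two molecules in turn. What do you see in the one with the nitrogen? A chain of three atoms, C3, N5 and O6, with a formal plus on N5, a formal minus on O6 and the trifluoromethyl group on C3. That is a nitrile oxide. And the other molecule? A six-membered ring with a ketone, three methylene groups and one carbon-carbon double bond. C1 bears the fluorine and is bonded to the carbonyl carbon; C7 bears a hydrogen and is bonded to a methylene group.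

Which end goes where? The chain has two ends, C3 and O6, and the double bond has two ends, C1 and C7, so there are two ways to join them. The product as drawn has C3 on the fluorinated carbon C1, and O6 on C7.

What does the product look like, then? C1 is now a saturated carbon bearing the fluorine, the carbonyl carbon, C7 and C3. C7 bears O6, its hydrogen, C1 and a methylene group. C3 keeps the trifluoromethyl group and is double-bonded to N5, and N5 is single-bonded to O6. Walk round the atoms: C1, C3, N5, O6, C7 and back to C1, a new ring that shares C1 and C7 with the ketone ring. The formal charges on N5 and O6 are gone.

Both new bonds form in the same step, and at the transition state the reacting atoms form a ring of five atoms. How high is the barrier of that step?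

Energies are electronic, at B3LYP-D3(BJ)/def2-SVP; the barrier is counted from the complex of the two partners; each number in a solvent rests on single points at the gas-phase geometries and is set against the gas phase; 0.5 kcal/mol or less counts as about the same.

For this cycloaddition the calculation finds a barrier of 15.1 kcal/mol in the gas phase.

With the conductor-like model, acetonitrile raises the barrier by 0.1 kcal/mol; toluene raises it by 0.1 kcal/mol: both count as about the same as in the gas phase.

With SMD, acetonitrile raises the barrier by 0.4 kcal/mol; toluene raises it by 0.6 kcal/mol: the first counts as about the same as in the gas phase.

For each solvent the two continuum models, the conductor-like one and SMD, give barriers within 0.5 kcal/mol of each other.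

The charges are IAO charges.

The labelled atoms are C3, N5 and O6 of the nitrile oxide chain and C1 and C7 of the ketone ring's double bond: at them C3-C1 and O6-C7 form, C3-N5 drops to a double bond and C1-C7 drops to a single bond.

Signs aside, the labelled atoms bear 0.22 e less charge at the transition state than at the reactant end of the path.

Take 100 steps computed alike whose labelled atoms bear over 0.10 e less charge, signs aside, at the transition state: acetonitrile in the conductor-like model lowers the barrier in 31 of them, leaves it about the same in 36 and raises it in 33; this step is among the 36 with about the same barrier; in SMD acetonitrile leaves this step's barrier about the same.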